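`CC[C:6](=[CH2:2])[CH:7]=[O:5].C1C[CH:3]=[CH:1]O1>>CC[C:6]1=[CH:7][O:5][C@@H:3]2CCO[C@@H:1]2[CH2:2]1`

`Cl[C:6](=[CH2:2])[CH:7]=[O:5].C1C[CH:3]=[CH:1]O1>>Cl[C:6]1=[CH:7][O:5][C@H:3]2CCO[C@H:1]2[CH2:2]1`

The two reactions shown share their class: either one, taken from left to right as drawn, is a hetero-Diels-Alder reaction of a heterodiene with an alkene.

Same in both: the alkene on the left-hand side is one and the same molecule, `[CH:3]1=[CH:1]OCC1`, a five-membered ring with one oxygen, which sits on C1, and with the C1-C3 double bond inside the ring. Its partner on the left is `[CH2:2]=[C:6]([CH:7]=[O:5])CC` in the ethyl member and `[CH2:2]=[C:6](Cl)[CH:7]=[O:5]` in the chloro member, each a heterodiene with the chain O5, C7, C6, C2: an aldehyde at C7, joined through C6 to a methylene end at C2. The right-hand side is one molecule: `CCC1=CO[C@@H]2CCO[C@@H]2C1` for the ethyl member, `ClC1=CO[C@H]2CCO[C@H]2C1` for the chloro member.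

New on the right in both: C2-C1 forms and O5-C3 forms. These two bonds close a six-membered ring of O5, C7, C6, C2, C1 and C3, which shares C1 and C3 with the five-membered ring. C2-C6 drops to a single bond. C7-O5 drops to a single bond. C1-C3 drops to a single bond. C6-C7 rises to a double bond.

The one changed group stands on C6: an ethyl group in the ethyl member, a chlorine atom in the chloro member. On the left-hand side, C6 carries it at the C2-C6 double bond; on the right-hand side, at the C6-C7 double bond. Either way it sits on an atom whose bonds change, next to C2, the carbon that bonds to C1.

Reaction energies are ranked with their signs, the more negative being the lower, and not ranked at 1.0 kcal/mol or less apart; either member's reaction energy is a difference between the separate, relaxed molecules of the two sides: right-hand side less left-hand side; neither the kind of energy nor the level changes: each number is an electronic reaction energy at B3LYP-D3(BJ)/def2-SVP; reactants and products keep their gas-phase structures, and the solvent model is applied to these in a single-point calculation.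

The ethyl member has a reaction energy of -28.9 kcal/mol in the gas phase, the chloro member one of -31.8 kcal/mol: a difference of 2.9 kcal/mol, and the chloro member lies lower.

In a conductor-like polarizable continuum model of acetonitrile the reaction energy of the ethyl member is -26.8 kcal/mol and that of the chloro member -30.8 kcal/mol: the chloro member is lower in reaction energy by 4.0 kcal/mol.

The chloro member's reaction energy less the ethyl member's equals the energy of an exchange on paper, in which the chloro member's reaction runs forwards and the ethyl member's backwards.

Putting the conductor-like model of acetonitrile in place of the gas phase shifts the ethyl member's reaction energy by +2.1 kcal/mol and the chloro member's by +1.0 kcal/mol; that takes the difference from -2.9 kcal/mol to -4.0 kcal/mol: a change of 1.1 kcal/mol.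

The count for this class covers 112 pairs built from 141 reactions: a reaction energy shifts by 2.4 kcal/mol in the median, a difference by 0.6 kcal/mol (sizes only); eight in ten differences change by 1.3 kcal/mol at most; 76 pairs can be ranked in the gas phase, and in the conductor-like model of acetonitrile the ranking is unchanged in 73, reversed in none and lost, as too close, in 3; this pair was itself counted.

Given a further pair from this class, the difference in the gas phase serves as the estimate in the conductor-like model of acetonitrile, to within 1.3 kcal/mol eight times out of ten; of the 76 ranked pairs the ranking survives in 73; one reaction energy alone shifts by 2.4 kcal/mol in the median, at least double the 0.6 kcal/mol of a difference; the 1.3 kcal/mol reflects how the differences scatter, not how accurate the continuum model is.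

Carried over unchanged, this pair's difference would be off by 1.1 kcal/mol, within the 1.3 kcal/mol allowed; the ranking is the same both times: the chloro member lies lower in the gas phase and in the conductor-like model of acetonitrile.

How often such an estimate holds was counted on some computed cases of the class; for further cases it may hold less often.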